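An imine, a carbon with two hydroxyl groups right beside it, and an aldehyde at the other end of the chain: that is what the drawing offers in `[H]/N=[CH:5]/[C:6](O)(C(O)(O)[CH:3]=[O:9])[OH:2]>>[H]/N=[CH:5]/[CH:3](C(O)(O)[C:6](O)=[O:2])[OH:9]`. A carbon-carbon bond forms, a hydrogen-oxygen bond forms, a carbon-carbon bond breaks, a hydrogen-oxygen bond breaks, a carbon-oxygen single bond becomes a double bond and a carbon-oxygen double bond becomes a single bond: this step and the other members of its class, steps that start from one molecule, taken from two public data sets and computed anew, share this pattern of bonds. Membership goes by the changing bonds and by which of them share an atom, not by what else the molecule bears; the largest member has 10 non-hydrogen atoms.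

The reactant is an open chain of four carbons, with a nitrogen at one end and an oxygen at the other. C5 is the imine carbon: it carries one hydrogen, a double bond to a nitrogen that bears its own hydrogen, and a single bond to C6. C6 has no hydrogen: it carries two hydroxyl groups, one of them O2 with its hydrogen H2, and its fourth bond goes to the unlabelled middle carbon. That middle carbon bears two hydroxyl groups of its own and links C6 to C3. C3 is the aldehyde carbon, with one hydrogen and a double bond to O9. C6 and C3 share the middle carbon as a neighbour, and no bond joins them directly.

C6-C5 breaks and C3-C5 forms, which gives C5 a new carbon neighbour. O2-H2 breaks and O9-H2 forms, which puts H2 on the aldehyde oxygen. C6-O2 rises to a double bond and C3-O9 drops to a single bond. At the saddle point the reacting atoms C3, C5, C6, O2, O9 and H2 form a ring of six atoms. New in the product `[H]/N=[CH:5]/[CH:3]([OH:9])C(O)(O)[C:6](=[O:2])O` are a carboxylic acid at C6, with O2 as its carbonyl oxygen, and a secondary alcohol at C3, which bears one hydrogen, the hydroxyl group O9-H2 and the imine carbon C5.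

In this class one molecule passes through the saddle point; its barriers here are measured from the minimum at the reactant end of the path, at B3LYP-D3(BJ)/def2-SVP, on that level's own geometries and harmonic frequencies, the gas ideal at 1 atm, 298.15 K. A free energy of activation holds more than the electronic barrier: the changes in zero-point energy and thermal enthalpy, and the entropy change times minus the temperature. In free energy the barrier of this step reads 47.8 kcal/mol, in electronic energy 49.8 kcal/mol: they differ by the correction, -2.0 kcal/mol. Four in five of 162 counted steps of the class show a correction from -4.0 kcal/mol to -1.5 kcal/mol, median -2.6 kcal/mol; this step's correction lies inside that range. With only the electronic barrier of a further step in hand: take off 2.6 kcal/mol, keep 1.4 kcal/mol as margin; at least four of five counted steps lay inside. Here: 49.8 kcal/mol less 2.6 kcal/mol leaves 47.2 kcal/mol, against 47.8 kcal/mol computed: 0.6 kcal/mol apart, inside the margin.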